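The step is drawn as `C[CH:7]=[N+:2]=[N-:6].CC[C:3]#[C:9]C>>CC[C:3]1=[C:9](C)[N:6]=[N:2][C@H:7]1C`. On the left, C7 carries a methyl group and one hydrogen and is joined to the central nitrogen N2, which is joined in turn to the terminal nitrogen N6. The triple bond C3-C9 has an ethyl group on C3 and a methyl group on C9. On the right, each carbon still carries these groups, and two bonds have formed: C7-C3 and N6-C9. They close a five-membered ring made of C3, C9, N6, N2 and C7. C7-N2 drops to a single bond, and C3-C9 is now drawn as a double bond. The step drawn here, read from left to right, is a 1,3-dipolar cycloaddition of a diazo compound to an alkyne. The saddle point and the minima on both sides were optimised at B3LYP-D3(BJ)/def2-SVP in gas phase, and at the saddle point the reacting atoms form a ring of five atoms. Every other level named in the numbers below is a single point on those geometries. How high does the saddle point stand, what is the energy of the whole step, and how far do these numbers differ from level to level? Unless something else is named, an energy here is an electronic energy at B3LYP-D3(BJ)/def2-SVP in the gas phase and a barrier is counted from the separated molecules. The level of the geometry itself yields a barrier that comes to 14.1 kcal/mol in electronic energy above the separated molecules at B3LYP-D3(BJ)/def2-SVP in the gas phase. For the whole step, it yields a -54.9 kcal/mol reaction energy in electronic energy between the separate, relaxed molecules of the two sides at B3LYP-D3(BJ)/def2-SVP in the gas phase. What do the single points make of these two quantities? The B3LYP single point without the D3 term comes next, with a barrier that comes to 19.7 kcal/mol in electronic energy above the separated molecules at B3LYP/6-31G(d)//B3LYP-D3(BJ)/def2-SVP in the gas phase. Beside this barrier stands a -51.0 kcal/mol reaction energy in electronic energy between the separate, relaxed molecules of the two sides at B3LYP/6-31G(d)//B3LYP-D3(BJ)/def2-SVP in the gas phase. Set against B3LYP-D3(BJ)/def2-SVP, B3LYP/6-31G(d)//B3LYP-D3(BJ)/def2-SVP raises the barrier, counted from the separated molecules, by 5.6 kcal/mol; both barriers are in electronic energy in the gas phase. A second functional on that basis set comes next, and the calculation reaches a barrier that comes to 15.9 kcal/mol in electronic energy above the separated molecules at M06-2X/6-31G(d)//B3LYP-D3(BJ)/def2-SVP in the gas phase. The whole step then comes out as a -60.4 kcal/mol reaction energy in electronic energy between the separate, relaxed molecules of the two sides at M06-2X/6-31G(d)//B3LYP-D3(BJ)/def2-SVP in the gas phase. Set against B3LYP-D3(BJ)/def2-SVP, M06-2X/6-31G(d)//B3LYP-D3(BJ)/def2-SVP raises the barrier, counted from the separated molecules, by 1.8 kcal/mol; both barriers are in electronic energy in the gas phase. A third functional enters with two basis sets, taken one after the other. With the basis set of the geometry's own level, the calculation arrives at a barrier that comes to 17.2 kcal/mol in electronic energy above the separated molecules at ωB97X-D/def2-SVP//B3LYP-D3(BJ)/def2-SVP in the gas phase. For the whole step there is a -61.1 kcal/mol reaction energy in electronic energy between the separate, relaxed molecules of the two sides at ωB97X-D/def2-SVP//B3LYP-D3(BJ)/def2-SVP in the gas phase. Set against B3LYP-D3(BJ)/def2-SVP, ωB97X-D/def2-SVP//B3LYP-D3(BJ)/def2-SVP raises the barrier, counted from the separated molecules, by 3.1 kcal/mol; both barriers are in electronic energy in the gas phase. The remaining basis set brings a barrier that comes to 17.6 kcal/mol in electronic energy above the separated molecules at ωB97X-D/6-311+G(d,p)//B3LYP-D3(BJ)/def2-SVP in the gas phase. Its figure for the whole step is a -59.1 kcal/mol reaction energy in electronic energy between the separate, relaxed molecules of the two sides at ωB97X-D/6-311+G(d,p)//B3LYP-D3(BJ)/def2-SVP in the gas phase. Set against B3LYP-D3(BJ)/def2-SVP, ωB97X-D/6-311+G(d,p)//B3LYP-D3(BJ)/def2-SVP raises the barrier, counted from the separated molecules, by 3.5 kcal/mol; both barriers are in electronic energy in the gas phase.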